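Bonds to account for in `Oc1c(c[c:9]c(OC[CH:2]=[CH2:3])c1O)C(O[C@H]1COc2c(C1)cccc2)=O>>c1(c2[c:9](cc(c1O)C(=O)O[C@H]1COc3ccccc3C1)[CH2:3][CH:2]CO2)O`: C3-C9 forms and C3-C2 drops to a single bond, and nothing breaks as drawn. C9 is the ring carbon with the open valence. The neighbouring ring carbon carries the allyloxy group, whose oxygen is joined through a methylene to C2, with C3 as the terminal carbon. Two hydroxyl groups and the ester group sit on other ring carbons. In the product C2 carries the open valence, and C3 is a methylene inside the new ring.

As drawn, the step is an attack of an aryl radical on an allyl group that makes a six-membered ring.

Questions for later me: how far apart are C3 and C9 at the saddle point? How long is C3-C2 there? What is the barrier, and how do the two sides compare in energy?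

For the allyl double bond the computation shows C3-C2 of length 1.32 Å at the reactant end and C3-C2 at 1.34 Å in the transition state. The new bond appears as C3-C9 at 2.32 Å at the transition state. The finished ring carries a C3-C9 distance of 1.51 Å at the end of the path, next to C3-C2 at 1.48 Å at the product end.

Now the energies: values are gas-phase electronic energy, counted from the reactant-side minimum. The neural network potential OrbMol v2 provided both energies and geometries. The step faces a 7.8 kcal/mol barrier. It comes with a reaction energy of -38.7 kcal/mol, between the path's two minima. The barrier comes from one initial conformer. The potential stands in for ωB97M-V with def2-TZVPD.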